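`COC(=O)[CH-:3][S@@+:7](C)[CH2:5][C:1](OC)=[CH2:2]>>COC(=O)[C@@H:3]([CH2:2][C:1](OC)=[CH2:5])[S:7]C`

`COC(=O)[CH-:3][S@+:7](C)[CH2:5][C:1](C(F)(F)F)=[CH2:2]>>COC(=O)[C@H:3]([CH2:2][C:1](C(F)(F)F)=[CH2:5])[S:7]C`

Each of the two reactions drawn here, read from left to right, is a [2,3]-sigmatropic rearrangement of an allylic sulfonium or ammonium ylide.

The methoxy member and the trifluoromethyl member differ at one position, the group on C1: a methoxy group in the methoxy member, a trifluoromethyl group in the trifluoromethyl member. The connectivity elsewhere is the same. Each reactant is a sulfonium ylide. S7 bears the positive charge and a methyl group, and it is bonded to C3 and C5. C3 bears the negative charge, one hydrogen and a methyl ester group. C5 is a methylene carbon linking S7 to C1, and C1 is joined by a double bond to the terminal methylene carbon C2.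

In both reactions, C2-C3 forms and C5-S7 breaks; C1-C5 rises to a double bond, and C2-C1 drops to a single bond. The varied group therefore sits on neither end of a forming or breaking bond. Its carbon neighbour C1 is the middle atom of the allyl unit, directly bonded to C2, which gains a bond, and to C5, which loses one.

Each product is a neutral sulfide. C3 carries the ester group, a hydrogen, S7 and C2, and S7 keeps its methyl group. C2 links C3 to C1, which retains the varied group and ends in the terminal methylene carbon C5.

No lower barrier is named where the two lie within 1.0 kcal/mol; either member's barrier starts from the reactant at its lowest located minimum; the kind of energy and the level stay the same throughout: electronic energy, at B3LYP-D3(BJ)/def2-SVP; both media use one set of geometries, optimised in the gas phase.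

In the gas phase one finds a barrier of 9.8 kcal/mol for the methoxy member and of 6.5 kcal/mol for the trifluoromethyl member, a gap of 3.3 kcal/mol with the trifluoromethyl member as the lower.

The barriers in a conductor-like polarizable continuum model of toluene are 9.6 kcal/mol for the methoxy member and 6.2 kcal/mol for the trifluoromethyl member: the trifluoromethyl member has the lower barrier, by 3.4 kcal/mol.

From the gas phase to the conductor-like model of toluene the methoxy member's barrier moves by -0.2 kcal/mol and the trifluoromethyl member's by -0.3 kcal/mol; with its sign, as the trifluoromethyl member's barrier less the methoxy member's, the gap reads -3.3 kcal/mol and then -3.4 kcal/mol: a move of 0.1 kcal/mol.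

Among 30 counted pairs that 38 reactions of the class form, barriers move by 0.4 kcal/mol in the median, gaps by 0.3 kcal/mol, each taken without its sign; in eight of ten pairs the gap moves by 1.1 kcal/mol at most; the order that is called in the gas phase, in 15 pairs, stands in the conductor-like model of toluene in 13, is turned round in none and is too close to call in 2; the class's count takes in this pair too.

As for a further pair of this class, the gap in the gas phase carries over to the conductor-like model of toluene as it is, within 1.1 kcal/mol in eight cases of ten; a barrier by itself moves by 0.4 kcal/mol in the median, more than a gap (0.3 kcal/mol) but less than twice as far; how true the continuum model is lies outside these numbers.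

The gap of this pair moves by 0.1 kcal/mol, which lies within the 1.1 kcal/mol that covers eight cases of ten; and the order stands: the lower barrier is the trifluoromethyl member's in the gas phase and in the conductor-like model of toluene.

How often such an estimate holds was counted on some computed cases of the class; for further cases it may hold less often.

Outside that comparison, on the same geometries, the more reliable ωB97M-V/def2-TZVP gives gas-phase barriers of 19.4 kcal/mol for the methoxy member and 12.8 kcal/mol for the trifluoromethyl member.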